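The propyl member is drawn as `CC(=O)/[CH:8]=[N+:4](/C)[O-:1].CCC[CH:9]=[CH2:6]>>CCC[C@H:9]1[O:1][N:4](C)[C@H:8](C(C)=O)[CH2:6]1`, the acetamido member as `CC(=O)/[CH:8]=[N+:4](/C)[O-:1].CC(=O)N[CH:9]=[CH2:6]>>CC(=O)N[C@@H:9]1[O:1][N:4](C)[C@@H:8](C(C)=O)[CH2:6]1`.

One class holds both reactions shown: taken from left to right as drawn, either one is a 1,3-dipolar cycloaddition of a nitrone to an alkene.

The propyl member and the acetamido member start from the same nitrone. In it C8 carries an acetyl group and is double-bonded to N4; N4 carries a methyl group and O1, with a positive formal charge on N4 and a negative one on O1. Beside the nitrone, each left-hand side has a terminal alkene, with C9 double-bonded to the methylene end C6. On each right-hand side stands one molecule, a five-membered ring running O1, N4, C8, C6, C9 and back to O1. In both reactions the bonds C8-C6 and O1-C9 are new on the right-hand side. C8-N4 drops to a single bond, C6-C9 drops to a single bond, and the formal charges on N4 and O1 are gone. The one group changed sits on C9. In the propyl member it is a propyl chain, joined to C9 through carbon; in the acetamido member it is an acetamido group, joined to C9 through its nitrogen. On the left-hand side this group stands on an alkene carbon, on the right-hand side on the ring carbon bonded to O1: each time directly on an atom whose bonds change.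

Lower means more negative or less positive, and a lower member is named only where the two differ by more than 1.0 kcal/mol; the reaction energies compared are electronic ones, for the gas phase; right-hand side less left-hand side, taken between the separate, relaxed molecules of the two sides: that is either member's reaction energy; the same structures, those optimised at B3LYP-D3(BJ)/def2-SVP, are used at both levels.

At B3LYP/def2-SVP, -22.6 kcal/mol is computed as the reaction energy of the propyl member, -19.0 kcal/mol as that of the acetamido member; the propyl member's reaction energy is the lower of the two, by 3.6 kcal/mol.

At B3LYP-D3(BJ)/def2-SVP the reaction energy of the propyl member is -29.6 kcal/mol and that of the acetamido member -27.1 kcal/mol; the difference comes to 2.5 kcal/mol, and the lower value belongs to the propyl member.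

Run the acetamido member's reaction forwards and the propyl member's backwards, on paper: the energy of that exchange is the acetamido member's reaction energy less the propyl member's.

Between B3LYP/def2-SVP and B3LYP-D3(BJ)/def2-SVP the shifts in reaction energy are -7.0 kcal/mol for the propyl member, -8.1 kcal/mol for the acetamido member: the difference goes from +3.6 kcal/mol to +2.5 kcal/mol, a change of 1.1 kcal/mol.

For this class the count runs over 542 pairs, which draw on 654 reactions: one reaction energy shifts by 7.2 kcal/mol and a pair's difference by 0.6 kcal/mol (median sizes); in eight pairs out of ten the difference changes by 1.2 kcal/mol at most; of 382 pairs with a lower member at B3LYP/def2-SVP, that member is still the lower at B3LYP-D3(BJ)/def2-SVP in 344, the other one in 2, and the call is too close in 36; this pair was itself counted for the class.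

In the case of one more pair from this class, the difference at B3LYP-D3(BJ)/def2-SVP can be put equal to the one at B3LYP/def2-SVP, a rule that is off by 1.2 kcal/mol or less eight times out of ten; of the 382 ranked pairs the ranking survives in 344; one reaction energy alone shifts by 7.2 kcal/mol in the median, at least double the 0.6 kcal/mol of a difference; agreement between the two settings is counted; the accuracy of either level is a separate matter.

This pair: a change of 1.1 kcal/mol in the difference, within the 1.2 kcal/mol that covers eight pairs in ten; and the propyl member keeps the lower reaction energy from B3LYP/def2-SVP to B3LYP-D3(BJ)/def2-SVP.

How often such an estimate holds was counted on some computed cases of the class; for further cases it may hold less often.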